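`COC[C:7]#[N+:4][CH-:2][C:5](C)=[CH2:3]>>COC[C:7]1=[N:4][CH:2]=[C:5](C)[CH2:3]1`

`COC(=O)c1ccc([C:7]#[N+:4][CH-:2][C:5](C)=[CH2:3])cc1>>COC(=O)c1ccc([C:7]2=[N:4][CH:2]=[C:5](C)[CH2:3]2)cc1`

Each of the two reactions drawn here, read from left to right, is a 1,5-electrocyclisation of a C-vinyl nitrile ylide.

The single change between the two structures is the group on C7: methoxymethyl in the methoxymethyl member, 4-(methoxycarbonyl)phenyl in the 4-(methoxycarbonyl)phenyl member. C7 gains a bond in the reaction: the changed group sits directly on a reacting atom. In the methoxymethyl member, C7 carries a methylene carbon joined to the oxygen of a methyl ether. In the 4-(methoxycarbonyl)phenyl member, C7 carries a benzene ring, and the methyl ester on that ring stands para to C7, further off from the reacting atoms. Everything else in the drawings is common to both members.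

Each reactant holds an open chain of C7, N4, C2, C5 and C3. C7 is triply bonded to N4, which bears the formal positive charge. N4 is singly bonded to C2, which has one hydrogen and bears the formal negative charge. C2 is singly bonded to C5, which carries a methyl group and is doubly bonded to C3, a terminal methylene carbon.

In both reactions one bond forms, C7-C3, and none breaks. C5-C3 drops to a single bond, and C2-C5 rises to a double bond. In the drawn products, C7 and N4 are joined by a double bond. Each product is neutral and contains a five-membered ring with one nitrogen atom.

A barrier means, for both members, the height above the reactant at its lowest located minimum; gaps of 1.0 kcal/mol or less are left uncalled; one set of geometries, from B3LYP-D3(BJ)/def2-SVP, serves both levels; electronic energy and the gas phase hold for every barrier here.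

At B3LYP/def2-SVP the calculation gives 15.1 kcal/mol for the methoxymethyl member and 13.8 kcal/mol for the 4-(methoxycarbonyl)phenyl member, a gap of 1.3 kcal/mol with the 4-(methoxycarbonyl)phenyl member as the lower.

At B3LYP-D3(BJ)/def2-SVP the barrier is 13.1 kcal/mol for the methoxymethyl member and 12.6 kcal/mol for the 4-(methoxycarbonyl)phenyl member; the gap, 0.5 kcal/mol, is too close to call.

The barriers move by -2.0 kcal/mol for the methoxymethyl member and by -1.2 kcal/mol for the 4-(methoxycarbonyl)phenyl member between B3LYP/def2-SVP and B3LYP-D3(BJ)/def2-SVP; taken as the 4-(methoxycarbonyl)phenyl member's barrier less the methoxymethyl member's, the gap is -1.3 kcal/mol at B3LYP/def2-SVP and -0.5 kcal/mol at B3LYP-D3(BJ)/def2-SVP, a move of 0.8 kcal/mol.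

Over 112 counted pairs, made of 98 reactions of this class, the median size of a barrier's move is 1.1 kcal/mol, that of a gap's move 0.4 kcal/mol; 0.8 kcal/mol or less holds for eight of ten gaps; 61 of the pairs have a gap that is called at B3LYP/def2-SVP: at B3LYP-D3(BJ)/def2-SVP the order is kept in 47 of these, turned round in none and too close to call in 14; this pair is one of those counted.

With a further pair of the class in view, what the gap is at B3LYP/def2-SVP serves as the estimate at B3LYP-D3(BJ)/def2-SVP, and 0.8 kcal/mol is what eight of ten keep within; against a gap's 0.4 kcal/mol, a barrier's own median move is 1.1 kcal/mol: twice as much or more; how true either level is lies outside these numbers.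

Worked on this pair: a move of 0.8 kcal/mol, within the 0.8 kcal/mol that eight of ten keep; the 4-(methoxycarbonyl)phenyl member has the lower barrier at B3LYP/def2-SVP; at B3LYP-D3(BJ)/def2-SVP the two are too close to call.

How often such an estimate holds was counted on some computed cases of the class; for further cases it may hold less often.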